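On the page the step reads `[C@@H](C[C@H]1[c:2]2[cH:7][c:4](c(cc2CCN1)OC)OC)(O)c1ccc(cc1)Cl.[CH3:6]>>c1c(Cl)ccc([C@H](C[C@@H]2NCCC3C=C([C:4](OC)[C@H:7]([C:2]=32)[CH3:6])OC)O)c1`.

The forecaster thought of the unpaired electron of the methyl radical attacking C7, the unsubstituted ring position. It reasoned that the ring would become a cyclohexadienyl radical as C7-C6 formed. It expected the step to be clearly exothermic in enthalpy because a new carbon-carbon single bond should outweigh what the ring would give up.

What happens here is an attack of a small carbon radical on a ring carbon of a six-membered aromatic ring.

The drawing can be read directly. In the substrate, C7 carries one hydrogen and stands between C2 and C4, and C4 bears a methoxy group. In the product as drawn, C7 carries both its hydrogen and the methyl group, and the unpaired electron is drawn on C4.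

How high should the barrier be? The forecaster reasoned that the spin would spread over the carbons ortho and para to C7, and it thought the oxygen lone pair on C4 would give modest stabilisation. The forecaster judged the methyl radical to be nearly neutral, so it expected little polar help from the dimethoxy ring. It judged that the groups on either side of C7 would add only a small penalty. The electronic barrier should therefore stay close to that of plain benzene.

The forecaster reasoned that two species becoming one would carry a large entropy cost at one atmosphere, and it expected soft new modes to offset only part of that cost. The free energy barrier should then be the electronic barrier plus this entropy cost.

What of the forming bond? The forecaster expected an early transition state for an exothermic radical addition, and it expected C7-C6 to be long there.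

Now the calculation. For its energies, barriers count from the isolated molecules, in gas-phase free energy (low modes treated after Grimme, at 298 K and 1 atm). Behind both geometries and energies stands a neural network potential, OrbMol v2.

The step has a 19.1 kcal/mol barrier. The blind guess of 17.0 kcal/mol for the barrier lies 2.1 kcal/mol under the calculated value. The balance of the two sides is a -2.1 kcal/mol reaction energy between the isolated, relaxed molecules of both sides. The barrier belongs to a single initial conformer.

How do the ring bonds at C7 look in the three structures? The calculation returns C7-C4 of length 1.38 Å at the start of the path, C7-C4 measuring 1.41 Å at the saddle point and C7-C4 measuring 1.50 Å at the product end. The other ring bond at this carbon has a C2-C7 distance of 1.40 Å at the start of the path, C2-C7 measuring 1.43 Å in the transition structure and C2-C7 measuring 1.51 Å at the product end of the path.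

That leaves the new bond. The optimised product has C7-C6 of length 1.55 Å in the path's last minimum. The transition state has C7-C6 at 2.15 Å in the transition structure. The forecast of 2.29 Å for C7-C6 is 0.14 Å longer than the calculated value. The potential was trained to match ωB97M-V with def2-TZVPD. The energy of the separated reactants was raised by four tenths of a kcal/mol, to match DFT on related steps.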